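Bonds to make and break in `Clc1ccccc1[N:2]=[N+:4]=[N-:1].FC(F)C[C:7]#[CH:5]>>FC(F)C[c:7]1[n:1][n:4][n:2](-c2ccccc2Cl)[cH:5]1`: make N2-C5 and N1-C7, break none. The azide is drawn as N2, N4 and N1 in a row, with N2 carrying the chlorophenyl ring, N4 the formal plus charge and N1 the formal minus charge. The alkyne has C5 at its end, with its hydrogen, and C7 inside, carrying the difluoroethyl chain. N2 goes onto C5 and N1 onto C7, which closes a five-membered ring of N1, N4, N2, C5 and C7. In the product the chlorophenyl ring stands on N2 and the difluoroethyl chain on C7. The step drawn here, read from left to right, is a 1,3-dipolar cycloaddition of an azide to an alkyne.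

The saddle point and the minima on both sides were optimised at B3LYP-D3(BJ)/def2-SVP; every other level below is a single point on those geometries. How high is the barrier at the geometry's own level? How far does the number differ at each of the other levels, and how far does the reaction energy differ? The setting, unless another is named: electronic energy, B3LYP-D3(BJ)/def2-SVP, the gas phase, with a barrier measured from the separated molecules.

Shifts go down here before barriers, one functional after another. Start with the level that differs from the geometry's own by the missing dispersion term. Set against B3LYP-D3(BJ)/def2-SVP, B3LYP/def2-SVP//B3LYP-D3(BJ)/def2-SVP raises the barrier, counted from the separated molecules, by 5.8 kcal/mol; both barriers are in electronic energy in the gas phase. Then the basis set alone changes, twice over. Set against B3LYP-D3(BJ)/def2-SVP, B3LYP-D3(BJ)/6-31G(d)//B3LYP-D3(BJ)/def2-SVP lowers the barrier, counted from the separated molecules, by 1.6 kcal/mol; both barriers are in electronic energy in the gas phase. Set against B3LYP-D3(BJ)/def2-SVP, B3LYP-D3(BJ)/def2-TZVP//B3LYP-D3(BJ)/def2-SVP raises the barrier, counted from the separated molecules, by 3.1 kcal/mol; both barriers are in electronic energy in the gas phase. Then comes a second functional, in two basis sets. Set against B3LYP-D3(BJ)/def2-SVP, M06-2X/6-311+G(d,p)//B3LYP-D3(BJ)/def2-SVP raises the barrier, counted from the separated molecules, by 5.3 kcal/mol; both barriers are in electronic energy in the gas phase. Set against B3LYP-D3(BJ)/def2-SVP, M06-2X/def2-TZVP//B3LYP-D3(BJ)/def2-SVP raises the barrier, counted from the separated molecules, by 8.1 kcal/mol; both barriers are in electronic energy in the gas phase.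

Now the barriers themselves, in the same order, with the geometry's own level at the head. On the geometries optimised at B3LYP-D3(BJ)/def2-SVP, the saddle point's and those of the minima on both sides, the barrier in electronic energy above the separated molecules in the gas phase comes to 12.5 kcal/mol at B3LYP-D3(BJ)/def2-SVP, 18.3 kcal/mol at B3LYP/def2-SVP, 10.9 kcal/mol at B3LYP-D3(BJ)/6-31G(d), 15.6 kcal/mol at B3LYP-D3(BJ)/def2-TZVP, 17.8 kcal/mol at M06-2X/6-311+G(d,p) and 20.6 kcal/mol at M06-2X/def2-TZVP.

Next, the energy of the whole step, product against reactants. The reference here is a reaction energy that comes to -73.7 kcal/mol in electronic energy between the separate, relaxed molecules of the two sides at B3LYP-D3(BJ)/def2-SVP in the gas phase. Beside it stand a reaction energy that comes to -67.6 kcal/mol in electronic energy between the separate, relaxed molecules of the two sides at B3LYP/def2-SVP//B3LYP-D3(BJ)/def2-SVP in the gas phase and a reaction energy that comes to -75.9 kcal/mol in electronic energy between the separate, relaxed molecules of the two sides at B3LYP-D3(BJ)/6-31G(d)//B3LYP-D3(BJ)/def2-SVP in the gas phase. Next come a reaction energy that comes to -66.3 kcal/mol in electronic energy between the separate, relaxed molecules of the two sides at B3LYP-D3(BJ)/def2-TZVP//B3LYP-D3(BJ)/def2-SVP in the gas phase and a reaction energy that comes to -73.7 kcal/mol in electronic energy between the separate, relaxed molecules of the two sides at M06-2X/6-311+G(d,p)//B3LYP-D3(BJ)/def2-SVP in the gas phase. The last entry is a reaction energy that comes to -70.8 kcal/mol in electronic energy between the separate, relaxed molecules of the two sides at M06-2X/def2-TZVP//B3LYP-D3(BJ)/def2-SVP in the gas phase.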